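`N#C[C@H:3]1[C:1](=O)[CH:6]=[C:4]1c1ccco1`

The ring of the reactant has four members: C1, C3, C4 and C6. C3 is a stereocentre bearing a cyano group and one hydrogen; its neighbour C1 is the carbonyl carbon; C4 bears a furan ring, joined through the carbon next to the furan oxygen; C6 bears one hydrogen and is double-bonded to C4. The step as drawn is `N#C[C@H:3]1[C:1](=O)[CH:6]=[C:4]1c1ccco1>>N#C/[CH:3]=[C:4](/c1ccco1)[CH:6]=[C:1]=O`. As drawn, from left to right, this step is an electrocyclic ring opening of a cyclobutenone to a vinylketene. C1-C3 breaks, which opens the ring. C4-C3 rises to a double bond, C6-C4 drops to a single bond, and C1-C6 rises to a double bond. New in the product is an open chain ending in a ketene: C1 now bears its oxygen and C6, with a double bond to each, and C3, no longer a stereocentre, bears the cyano group and its hydrogen on a new double bond to C4. As drawn, the cyano group on C3 stands trans to the furan ring on C4. Geometries from B3LYP-D3(BJ)/def2-SVP; on them electronic energies in the gas phase, barriers from the minimum at the reactant end of the path. At B3LYP/def2-SVP this step's barrier is 21.4 kcal/mol, at B3LYP-D3(BJ)/def2-SVP 20.7 kcal/mol: a move by -0.7 kcal/mol. Among the 96 steps of its class computed alike the median move is -0.6 kcal/mol; between -1.0 kcal/mol and -0.3 kcal/mol lie eight of ten: this step lies inside that span. What to allow for on a next step of this class computed alike: 0.4 kcal/mol around the barrier at B3LYP/def2-SVP with the class's median added, as in eight of ten or more of these steps. Left as it stands, this step's 21.4 kcal/mol at B3LYP/def2-SVP lies 0.7 kcal/mol from its barrier at B3LYP-D3(BJ)/def2-SVP; the sum with the median, 20.8 kcal/mol, is 0.1 kcal/mol off, within the allowance. This step is itself among the 96 steps counted.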